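`[Pd+:5]<-1(<-[P:1](c2ccccc2)(CC[P:3]1(c1ccccc1)c1ccccc1)c1ccccc1)[CH2:6][CH2:4]c1cc(C(NC[C@@H](/C=C2/C(NC(=O)N2)=O)O)=O)[nH]c1Br`

Look at the metal first, and you find Pd5 holding P1 and P3, which carry phenyl groups and which an ethane bridge joins into a chelate ring, and holding C6, whose neighbour C4 carries H4 and a bromopyrrole ring. Here is the step: `[Pd+:5]<-1(<-[P:1](c2ccccc2)(CC[P:3]1(c1ccccc1)c1ccccc1)c1ccccc1)[CH2:6][CH2:4]c1cc(C(NC[C@@H](/C=C2/C(NC(=O)N2)=O)O)=O)[nH]c1Br>>[PdH+:5]<-1<-2(<-[P:1](CC[P:3]1(c1ccccc1)c1ccccc1)(c1ccccc1)c1ccccc1)<-[CH2:6]=[CH:4]2c1cc([nH]c1Br)C(=O)NC[C@@H](/C=C1/C(NC(=O)N1)=O)O`. What happens here is the loss of a beta hydrogen from a cationic palladium alkyl to the metal. The ligands on Pd5 at the start include bis(diphenylphosphino)ethane. The source of energies and coordinates is OrbMol v2 (a neural network potential). At the start H4 and C4 are held by Pd5 in an agostic contact, which the drawing does not show. By the drawing, Pd5-H4 forms, and C4-H4 breaks; C4 joins Pd5 as part of the bound alkene.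

The forecaster saw a note on the starting form, the drawing and the kind of step, and no number. It reasoned that C4-H4 already leaned into the open site on Pd5, leaving only a small motion, with H4 sliding onto the metal while C4 and C6 tightened toward a double bond, and that the electron-poor cationic metal pulled hard enough on the hydrogen to keep the barrier low. It held that the rigid chelating diphosphine kept the coordination plane, placing H4 opposite P3, a strong donor, which it judged mildly unfavourable and enough to keep the end form from falling below the start. Against that, it weighed the new alkene at C4, conjugated with the electron-rich bromopyrrole, which stabilised the alkene and its hold on the cationic metal, though the aryl group pressed on the phenyl groups of the phosphine. Recalling that the agostic alkyl form and the hydride alkene form usually lay close in energy, it settled on a slightly uphill step. It pictured a late saddle point resembling the hydride, with Pd5-H4 almost a full bond and C4-H4 essentially broken, and it placed that saddle point just above the end form in energy.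

What happens to the hydrogen? C4-H4 is 1.18 Å before the step and 1.65 Å at the saddle point. For C4-H4 in the transition structure the forecast came to 1.48 Å, 0.17 Å too short. Pd5-H4 passes from 1.60 Å in the transition state to 1.57 Å after the step. The guess for Pd5-H4 at the saddle point, 1.62 Å, ended up 0.02 Å too long. Pd5-C4 is 2.30 Å before the step and 2.25 Å at the transition state. And the chain? C6-C4 passes from 1.50 Å before the step to 1.41 Å at the saddle point and to 1.37 Å after the step, and before the step Pd5-C6 is 2.04 Å, at the transition state 2.14 Å, after the step 2.32 Å. At the start C6 stands across Pd5 from P1, at the end the former H4 from P3, and no rearranged form was computed. What does the chelate do? Pd5-P1 moves from 2.34 Å before the step to 2.29 Å at the saddle and to 2.23 Å after the step, and Pd5-P3 reads 2.31 Å in the transition structure, against 2.23 Å before the step and 2.35 Å after the step. The angle C6-Pd5-P3 moves from 97° before the step to 98° in the transition structure and to 92° after the step.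

How much energy does all this cost you? OrbMol v2 aims to copy ωB97M-V/def2-TZVPD, and a small network trained at this level on similar steps corrected its electronic energies. The system is a cation with one charge, treated without a counterion. Gas-phase electronic energy is meant, measured from the first minimum. The step takes a climb of 2.9 kcal/mol to the saddle point. The barrier comes from one initial conformer. On the barrier the forecaster offered 4.5 kcal/mol, which is 1.6 kcal/mol too high. Counted from the start, the final form is 4.0 kcal/mol lower. The forecast of 2.5 kcal/mol for the end minus the start lay 6.5 kcal/mol too high. In one direction, forward or back, the barrier is near the error of the method. Zero-point energy is not part of the electronic energies, while a hydrogen moves in this step. Just this one step of the cycle was computed.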